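Put yourself in the forecaster's chair for a moment. It could see the two structures, the bonds that change, the level and the medium, and it could see no computed number at all. Here is the drawing it had in front of it: `Fc1ccc([C:1]#[N+:7][CH2-:2])cc1.c1cncc([C:8]#[CH:4])c1>>Fc1ccc([C:1]2=[N:7][CH2:2][C:8](c3cccnc3)=[CH:4]2)cc1`

The step drawn here, read from left to right, is a 1,3-dipolar cycloaddition of a nitrile ylide to an alkyne. Partner A is `[CH2-:2][N+:7]#[C:1]c1ccc(F)cc1`, which bears C1, C2 and N7, and partner B is `[CH:4]#[C:8]c1cccnc1`, which bears C4 and C8.

Look at partner A first. N7 stands between C1 and C2, C1 carries the fluorophenyl ring, N7 bears a formal positive charge, and C2 is a methylene end with a formal negative charge. In partner B, C8 carries the pyridyl ring, and C4 is the alkyne carbon that bears the hydrogen. The drawing asks for two new bonds, C1-C4 and C2-C8. What comes out is a five-membered ring that holds one nitrogen.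

What would you make of all this with only a pencil? The forecaster reasoned that the electron density of this nucleophilic dipole should be concentrated on C2. It argued that the pyridyl ring should polarise the triple bond and open C8 to attack from C2, but this is mistaken: an electron-withdrawing ring makes the far carbon, C4, the electrophilic one. The forecaster expected C2-C8 to stand considerably shorter than C1-C4 at the transition state. It reasoned that so reactive a dipole and an activated alkyne should meet over a low barrier from the complex. The forecaster concluded that long bonds and little ring formation should mark an early transition state.

Now leave the pencil and open the calculation. Here the level is ωB97M-V/def2-TZVP//B3LYP-D3(BJ)/def2-SVP in the gas phase, energies are told in free energy (harmonic, 1 M) and a barrier is measured from the complex of the two partners, save where something else is named.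

Where do the frontier orbitals sit? Partner A offers the HOMO of partner A at -5.5 eV at B3LYP-D3(BJ)/def2-SVP and the LUMO of partner A at -1.6 eV at B3LYP-D3(BJ)/def2-SVP. Partner B offers the HOMO of partner B at -6.9 eV at B3LYP-D3(BJ)/def2-SVP and the LUMO of partner B at -1.5 eV at B3LYP-D3(BJ)/def2-SVP. The gap from the HOMO of partner B to the LUMO of partner A at B3LYP-D3(BJ)/def2-SVP, 5.3 eV, is larger than the gap from the HOMO of partner A to the LUMO of partner B at B3LYP-D3(BJ)/def2-SVP, 4.1 eV.

Next, go to the saddle point, which has a single imaginary frequency of 277i cm-1. Along the path the bonds change in one stage. What does the motion across the saddle look like? Of the stretching of the two forming bonds in the imaginary mode, C1-C4 makes up 38%; of the stretching of the two forming bonds in the imaginary mode, C2-C8 makes up 62%.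

How long are the new bonds at this point? The optimised structure has C1-C4 measuring 2.35 Å at the transition state. The forecast of 2.50 Å for C1-C4 came out 0.15 Å too long, which counts as a hit. At the other end of the dipole you find C2-C8 measuring 2.63 Å. The forecast of 2.25 Å for C2-C8 came out 0.38 Å too short. The guess that C2-C8 would stand shorter than C1-C4 does not hold: it is the longer of the two. For scale, the ring in the finished molecule has C1-C4 measuring 1.47 Å at the product end of the path and C2-C8 measuring 1.51 Å.

Lengths are one ruler, and you want a second. By bond order is meant the Wiberg bond order in the IAO basis, by charge the IAO charge, at B3LYP-D3(BJ)/def2-SVP. The two new bonds carry a bond order of 0.25 for C1-C4 at the transition state and a bond order of 0.15 for C2-C8. In the frameworks of the partners you find a bond order of 2.58 for C4-C8 and a bond order of 1.51 for C2-N7. How far along is that? C1-C4 stands at 21% of its change in bond order, and C2-C8 stands at 15% of its change in bond order. The two forming bonds have made 18% of their change in bond order on average. The blind forecast that the transition state would be early holds: this is an early transition state.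

What does it cost to bring the partners into this shape? The electronic distortion energy of partner B at B3LYP-D3(BJ)/def2-SVP in the gas phase, 5.8 kcal/mol, is smaller than that of partner A, 8.4 kcal/mol. Set against that cost is an electronic interaction energy of -10.0 kcal/mol between the two distorted partners at the transition state at B3LYP-D3(BJ)/def2-SVP in the gas phase. And where does the path end? Across the step the calculation has a -82.2 kcal/mol reaction energy at ωB97M-V/def2-TZVP//B3LYP-D3(BJ)/def2-SVP in the gas phase, in free energy (harmonic, 1 M), between the minima at the two ends of the path.

That leaves the heights. The first one to note is a barrier of 4.1 kcal/mol at B3LYP-D3(BJ)/def2-SVP in the gas phase, in electronic energy, above the separated molecules. And the height the forecaster was asked about? The computed path has a barrier of 15.0 kcal/mol at ωB97M-V/def2-TZVP//B3LYP-D3(BJ)/def2-SVP in the gas phase, in free energy (harmonic, 1 M), above the complex of the two partners. The blind forecast of 12.0 kcal/mol for the barrier in free energy (harmonic, 1 M) above the complex of the two partners at ωB97M-V/def2-TZVP//B3LYP-D3(BJ)/def2-SVP in the gas phase came out 3.0 kcal/mol too low.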